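What the forecaster could see: the structures, the bonds that change, the level and the medium. What it could not see: any number from the calculation. So these notes start where it started, with the drawing: `O=[S:8]1(=O)[CH2:9][C:1](c2ccc(F)cc2)=[C:4](C(F)(F)F)[CH2:6]1>>O=[S:8]=O.Fc1ccc([C:1](=[CH2:9])[C:4](C(F)(F)F)=[CH2:6])cc1`. The step drawn here, read from left to right, is a cheletropic loss of sulfur dioxide from a 3-sulfolene to a diene.

Reading the left side first. The ring of the reactant has five atoms, and one of them is a sulfur carrying two oxygens. C9 and C6 are the two methylene carbons bonded to S8. C1 carries the fluorophenyl group, C4 carries the trifluoromethyl group, and C1 and C4 are joined by the ring's double bond.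

Now the right side. C9-S8 and C6-S8 both break, and S8 leaves with its two oxygens as sulfur dioxide. C1-C4 drops to a single bond, while C9-C1 and C4-C6 rise to double bonds. The diene that remains keeps both substituents and has methylene ends at C9 and C6.

The forecaster reasoned that both carbon-sulfur bonds would break in one concerted event. It expected the substituents to make the two bonds differ even so. The fluorophenyl group should conjugate with the developing diene and stabilise the forming double bond at C9. That should make C9-S8 cheaper to break and leave it the longer bond at the transition state. The forecaster argued that the trifluoromethyl group on C4 would withdraw electrons and slightly destabilise the pi system developing near C6. C6-S8 should therefore lag and stay a bit shorter. For the barrier, the forecaster reasoned from the kind of reaction alone, and it guessed a figure for the climb. It concluded that the transition state would be central.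

Now the calculation, energy first. What follows is free energy (low modes after Grimme, 1 M) at ωB97M-V/def2-TZVP on geometries from B3LYP-D3(BJ)/def2-SVP in the gas phase wherever nothing else is named, with each barrier counted from the minimum at the reactant end of the path. The climb comes out as a barrier in free energy (low modes after Grimme, 1 M) above the minimum at the reactant end of the path at ωB97M-V/def2-TZVP//B3LYP-D3(BJ)/def2-SVP in the gas phase that comes to 32.2 kcal/mol. The blind forecast of 31.0 kcal/mol for the barrier in free energy (low modes after Grimme, 1 M) above the minimum at the reactant end of the path at ωB97M-V/def2-TZVP//B3LYP-D3(BJ)/def2-SVP in the gas phase came out 1.2 kcal/mol too low, which counts as a hit. For the step as a whole, the computed profile has a 7.4 kcal/mol reaction energy in free energy (low modes after Grimme, 1 M) between the minima at the two ends of the path at ωB97M-V/def2-TZVP//B3LYP-D3(BJ)/def2-SVP in the gas phase. Also, the path has a single stage.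

Geometry next. The two ring bonds start as C9-S8 at 1.83 Å at the reactant end of the path and C6-S8 at 1.83 Å. On the fluorophenyl side, the optimised structure has C9-S8 at 2.17 Å at the transition state. The forecast of 2.40 Å for C9-S8 came out 0.23 Å too long. On the trifluoromethyl side, the calculation places C6-S8 at 2.45 Å. The forecast of 2.32 Å for C6-S8 came out 0.13 Å too short, which counts as a hit. Setting the pair side by side, C6-S8 at the transition state, 2.45 Å, is longer than C9-S8, 2.17 Å. The forecaster's guess that C9-S8 would be the longer bond, with C6-S8 lagging, does not hold.

How far have the bonds come? The bond orders are of Wiberg's kind, in the IAO basis and the charges are IAO charges, at B3LYP-D3(BJ)/def2-SVP. For the breaking pair, the computed values are C9-S8 with a bond order of 0.43 at the transition state and C6-S8 with a bond order of 0.28. The carbon framework shows C9-C1 with a bond order of 1.31, C4-C6 with a bond order of 1.43 and C1-C4 with a bond order of 1.39. On the sulfur, the charge reads as 1.93 e on S8 at the reactant end of the path against 1.53 e on S8 at the transition state.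

The motion over the saddle point is worth a note too. It has a single imaginary frequency of 293i cm-1. Within that motion, C9-S8 makes up 53% of the stretching of the two breaking bonds in the imaginary mode, and C6-S8 makes up 47% of the stretching of the two breaking bonds in the imaginary mode. Progress by bond: C9-S8 has made 45% of its change in bond order at the transition state, and C6-S8 has made 62% of its change in bond order. The structure has a synchronicity of 0.84 at the transition state, and the two breaking bonds have made 54% of their change in bond order on average at the transition state. On the look of the saddle point, the blind forecast that the transition state would be central holds: this is a central transition state.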